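Which bonds have to be made and broken, label by label, in `CC(=O)OC[C:7]([C:1](C)=[CH2:5])=[N+:9]=[N-:3]>>CC(=O)OC[C:7]1=[C:1](C)[CH2:5][N:3]=[N:9]1`? The step drawn here, read from left to right, is a 1,5-electrocyclisation of a vinyldiazo compound to a 3H-pyrazole.

How many bonds are made, and how many are broken? One bond forms, C5-N3, and none breaks. In the same step, C5-C1 and C7-N9 drop to single bonds and C1-C7 rises to a double bond.

What does the reactant carry at these atoms? The diazo unit stands on C7: N9, the nitrogen bonded to C7, has a formal positive charge, and N3, the terminal nitrogen, has a formal negative charge. N3 has N9 as its one neighbour. Besides N9, C7 bears C1 and an acetoxymethyl group. C1 carries a methyl group and is doubly bonded to C5. C5 is a methylene end, with two hydrogens and C1 as its one neighbouring heavy atom.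

What is new in the product? A five-membered ring runs through C7, C1, C5, N3 and N9, and the formal charges are gone. C5 now bears N3 beside its two hydrogens.

The geometries come from B3LYP-D3(BJ)/def2-SVP; the barriers, electronic energies in the gas phase, count from the reactant at its lowest located minimum. Between M06-2X/def2-TZVP and ωB97M-V/def2-TZVP this step's barrier moves by -3.5 kcal/mol: from 28.4 kcal/mol to 24.9 kcal/mol. The class's own record, 65 steps computed alike: a median move of -3.4 kcal/mol, eight of ten from -3.8 kcal/mol to -3.0 kcal/mol: this step lies inside that span. The barrier at ωB97M-V/def2-TZVP of a next step computed alike is estimated by its barrier at M06-2X/def2-TZVP with the class's median added, give or take 0.4 kcal/mol: eight of ten or more of the counted steps lay inside. With nothing added this step's barriers at M06-2X/def2-TZVP and at ωB97M-V/def2-TZVP lie 3.5 kcal/mol apart; adding the median gives 25.0 kcal/mol and leaves 0.1 kcal/mol: within the allowance. This step does not belong to the 65 steps counted.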